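`[H]/N=C/[C:9](C)=[N:8]\[C:6](=O)[CH3:2]`

C2-C9 has to form and C2-C6 has to break in the reaction `[H]/N=C/[C:9](C)=[N:8]\[C:6](=O)[CH3:2]>>[H]/N=C/[C:9](C)([N:8]=[C:6]=O)[CH3:2]`. Its class: steps of two public data sets, computed anew, in which bonds between the same elements form, break and change their order in the same pattern. The reactant is an open chain without a ring, and neither structure carries a formal charge. Its centre is C9, which holds three groups: a methyl group that is a spectator in this step, a one-carbon imine arm, and N8, to which it is joined by a double bond. The imine arm consists of a carbon bearing one hydrogen, double-bonded to a nitrogen that also bears one hydrogen. N8 has two neighbours, C9 and the carbonyl carbon C6, so the reactant is an acylated imine. C6 carries a doubly bonded oxygen and the methyl carbon C2, which completes an acetyl group on N8. In the reactant, C2 and C9 are separated by two atoms, C6 and N8. The methyl group on C6 is the group that changes its partner, and its three hydrogens remain on C2 throughout. At the saddle point the reacting atoms C2, C6, N8 and C9 form a ring of four atoms. In the same step C6-N8 rises to a double bond and C9-N8 drops to a single bond. The new bond C2-C9 gives C9 four single bonds, to two methyl groups, the imine arm and N8. C6 now bears no carbon: it is double-bonded to N8 and to oxygen, in an isocyanate group. Barriers from the minimum at the reactant end of the path, in electronic energy, in the gas phase, on geometries optimised at B3LYP-D3(BJ)/def2-SVP. Between M06-2X/def2-TZVP and ωB97M-V/def2-TZVP this step's barrier moves by -0.8 kcal/mol: from 78.7 kcal/mol to 77.9 kcal/mol. Its class, 135 steps computed alike, has a median of +0.7 kcal/mol for that change, with eight of ten from -1.7 kcal/mol to +2.5 kcal/mol: this step lies inside that span. What to allow for on a next step of this class computed alike: 2.4 kcal/mol around the barrier at M06-2X/def2-TZVP with the class's median added, as in eight of ten or more of these steps. On this step itself 78.7 kcal/mol with the median added gives 79.4 kcal/mol, 1.5 kcal/mol from the 77.9 kcal/mol at ωB97M-V/def2-TZVP: within that allowance; with nothing added the two barriers lie 0.8 kcal/mol apart; this step is itself among the 135 steps counted.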